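`Fc1ccc([C:4]#[N+:8][CH2-:3])cc1.COC(=O)C[C:2]#[CH:7]>>COC(=O)C[C:2]1=[CH:7][CH2:3][N:8]=[C:4]1c1ccc(F)cc1`

`[CH:4]#[N+:8][CH2-:3].COC(=O)C[C:2]#[CH:7]>>COC(=O)C[C:2]1=[CH:7][CH2:3][N:8]=[CH:4]1`

Each of the two reactions drawn here, read from left to right, is a 1,3-dipolar cycloaddition of a nitrile ylide to an alkyne.

What stays the same in the 4-fluorophenyl member and the hydrogen member is the alkyne, `[CH:7]#[C:2]CC(=O)OC`, and the reacting chain of the nitrile ylide. The alkyne is a methyl ester in which one methylene carbon links the ester group to the alkyne carbon C2; the triple bond ends at C7, which carries one hydrogen. The nitrile ylide is a chain of three atoms: C4 is triply bonded to N8, N8 bears the formal positive charge, and C3 is a methylene end that bears the formal negative charge and is singly bonded to N8. Two bonds form in both reactions, C4-C2 and C3-C7, and no bond breaks as drawn. C2-C7, a triple bond in the alkyne, is drawn as a double bond in the product, and the carbon-nitrogen triple bond of the ylide is likewise drawn as a double bond. The one group that is changed stands on C4, directly on a reacting atom and at one end of the new bond C4-C2. In the 4-fluorophenyl member it is a benzene ring attached through one ring carbon, with fluorine on the ring carbon opposite; in the hydrogen member it is a single hydrogen atom. Each product is a five-membered ring of four carbons and one nitrogen, with two ring double bonds, one ring methylene group, and the ester side chain on the ring carbon next to the one that bears the changed group.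

The barriers are given at B3LYP-D3(BJ)/def2-SVP, in the gas phase, all of them; the two barriers have the same kind of zero: the separated molecules; each structure is optimised at B3LYP-D3(BJ)/def2-SVP, and the harmonic frequencies are computed on it at the same level; gaps of 1.0 kcal/mol or less are left uncalled; zero-point-corrected means that the zero-point energy of the harmonic vibrations is added to the electronic energy.

In electronic energy one finds a barrier of 2.3 kcal/mol for the 4-fluorophenyl member and of 5.2 kcal/mol for the hydrogen member; between the two lies a gap of 2.9 kcal/mol, the 4-fluorophenyl member being the lower.

In the zero-point-corrected energy, the 4-fluorophenyl member has a barrier of 3.3 kcal/mol and the hydrogen member one of 6.6 kcal/mol, a gap of 3.3 kcal/mol with the 4-fluorophenyl member as the lower.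

Going from electronic energy to the zero-point-corrected energy, the barrier of the 4-fluorophenyl member moves by +1.0 kcal/mol, that of the hydrogen member by +1.4 kcal/mol; the gap, the hydrogen member's barrier less the 4-fluorophenyl member's, goes from +2.9 kcal/mol to +3.3 kcal/mol: a move of 0.4 kcal/mol.

For the 242 pairs counted in this class, which 245 reactions make up, a barrier's move has a median size of 0.9 kcal/mol, a gap's move one of 0.2 kcal/mol, and eight of ten gaps move by no more than 0.4 kcal/mol; where the gap is called in electronic energy, in 167 pairs, the order holds in the zero-point-corrected energy in 161, turns in none and is too close to call in 6; this pair is among those counted.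

When a further pair of the class is taken up, carry the gap over from electronic energy to the zero-point-corrected energy unchanged and allow 0.4 kcal/mol, which covers eight cases of ten; against a gap's 0.2 kcal/mol, a barrier's own median move is 0.9 kcal/mol: twice as much or more; none of these numbers says how accurate the harmonic treatment is.

Here the gap moves by 0.4 kcal/mol, which is within the allowance of 0.4 kcal/mol; and the order stands: the lower barrier is the 4-fluorophenyl member's in electronic energy and in the zero-point-corrected energy.

How often such an estimate holds was counted on some computed cases of the class; for further cases it may hold less often.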